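How high is the barrier that a substituted piperidine must climb on its way out of the chair? The case here is a lactone joined to a piperidine that carries a benzimidazole: `CCC1(CC)C[C@@H]([CH2:2][N:7]2[CH2:1][CH2:5][CH:8]([c:4]3nc4ccccc4[nH]3)[CH2:6][CH2:3]2)OC1=O`. No bond forms or breaks: this is a piperidine ring passing out of its chair. The ring runs through C3-C6-C8-C5-C1-N7 and closes by the bond from N7 back to C3, and all of these atoms belong to the moving part. On C8 sits the benzimidazole, attached through C4, the carbon that stands between its nitrogens, of which the second bears a hydrogen. From N7 the methylene C2 leads out to the lactone ring, whose ring oxygen shares a carbon with C2 and whose carbon beside the carbonyl holds ethyl groups. The source of both geometries and energies is a neural network potential, OrbMol v2. The chair is the one in which C4 on C8 is axial and C2 on N7 is equatorial. Whether this chair is the lower of the two was not computed.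

The forecaster began from what an unsubstituted piperidine chair needs to reach its barrier and what its twist-boat costs, then adjusted both for this starting point. It judged that the axial benzimidazole on C8 already suffered contacts with the axial hydrogens of the ring, although the flat group could turn edge-on and soften them. Leaving the chair would relieve much of this strain, it reasoned, as C4 could splay outward in a twist-boat, lowering the end energy and, less strongly, the barrier. The group on N7 was taken to ride along passively, and the ability of nitrogen to invert or flatten was thought to make the ring softer than cyclohexane. The forecaster also allowed for a gas-phase bonus: as C8 and N7 approached across the ring, the hydrogen-bearing nitrogen of the benzimidazole could point towards the lone pair on N7 and favour the twist-boat further. It settled on a barrier a little below the usual value and a mild uphill change.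

The calculation begins with the minima it located. A chair lies at the start and a twist-boat at the end. Counting starts at the first minimum, with gas-phase electronic energy. Between these minima the ring makes a climb of 10.6 kcal/mol to the saddle point. The path began from a single initial conformer. On the barrier the forecaster offered 9.5 kcal/mol, which is 1.1 kcal/mol too low. The potential stands in for ωB97M-V/def2-TZVPD. The end of the step needs its own reading. The end lies 5.3 kcal/mol above the start, leaving 5.3 kcal/mol for the reverse step. The guess for the end minus the start, 3.5 kcal/mol, proved 1.8 kcal/mol too low. The geometry along the path completes the account. The ring's puckering amplitude goes from 0.57 Å in the chair to 0.60 Å at the saddle point and to 0.80 Å in the twist-boat. The sum of the three bond angles at N7 reads 330° in the transition state, against about 330° in the chair and about 335° in the twist-boat. The step stops short of the opposite chair, which was not computed.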